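`c1(C(O)=O)[n:3][c:5]c(nc1)N(C[CH:8]=[CH2:9])C(=O)[C@@H](n1cnc(c1)C(F)(F)F)CC1CCCC1`

The question is how high the barrier is, and how long C8-C5 is at the saddle point, for the step `c1(C(O)=O)[n:3][c:5]c(nc1)N(C[CH:8]=[CH2:9])C(=O)[C@@H](n1cnc(c1)C(F)(F)F)CC1CCCC1>>C1CCC(C1)C[C@@H](C(N1c2ncc(C(O)=O)[n:3][c:5]2[C@@H:8]([CH2:9])C1)=O)n1cnc(c1)C(F)(F)F`.

The forecaster could see the structures, the bonds that change, the level and the medium; it could see no number of the calculation. As drawn, the step is a closure of a five-membered ring by an aryl radical at an allyl group. C5 is the ring carbon bonded to N3 and to the carbon that bears the amide nitrogen. C8 is the internal carbon of the allyl group and C9 its terminal carbon. C8-C5 forms, C9-C8 falls to a single bond, and the radical centre stands on C9 in the product.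

The forecaster reasoned that an aryl-type sigma radical at C5 was poorly stabilised. It reasoned that trading an alkene pi bond for a strong carbon-carbon sigma bond would be strongly exothermic, so the transition state should be early. The forecaster thought that the electron-poor ring would make the radical somewhat electrophilic, which should suit attack on an unactivated alkene. Interaction with the lone pair of N3 might stabilise the radical a little. The forecaster expected some cost from the short tether. The allyl group would have to rotate so that its pi orbital could meet the in-plane radical orbital. Freezing two rotors should add to the free energy cost, and the forecaster concluded that the climb would slightly exceed the intrinsic addition barrier. The forecaster expected the early transition state to keep the forming C8-C5 bond long, with slight compression from the ring constraint.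

Now to the calculation. Barriers start from the minimum on the reactant side, in gas-phase free energy (1 atm, 298 K, low modes after Grimme). Behind both geometries and energies stands OrbMol v2, which is a neural network potential.

The closure has a barrier of 6.9 kcal/mol. The blind forecast of 6.5 kcal/mol for the barrier came out 0.4 kcal/mol too low. The step as drawn comes with a -29.2 kcal/mol reaction energy from start to end of the path. The path started from a single starting conformer.

The alkene bond has C9-C8 measuring 1.32 Å in the path's first minimum, then C9-C8 measuring 1.35 Å in the transition structure and C9-C8 measuring 1.49 Å at the product end. The ring bond at C5 has an N3-C5 length of 1.26 Å at the path's start, then N3-C5 measuring 1.27 Å in the transition structure and N3-C5 measuring 1.30 Å at the path's end. The bond in question has C8-C5 measuring 1.51 Å at the path's product end and C8-C5 measuring 2.23 Å in the transition state. The guess of 2.30 Å for C8-C5 ended up 0.07 Å too long. The potential approximates ωB97M-V with def2-TZVPD.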